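`Br[C:9]1=[CH:2]CCC1.CC(C)[C:10](=[O:1])[O:7][OH:8]`

Start with what you can read off the drawing. On the alkene, a bromine sits on C9, and C2, its partner across the double bond, carries one hydrogen. The rest of that molecule closes a five-membered ring. The other molecule has an isopropyl group on the carbonyl carbon C10, with O1 as its carbonyl oxygen, and O7 on C10 is joined to O8, which bears H8. The step as drawn: `Br[C:9]1=[CH:2]CCC1.CC(C)[C:10](=[O:1])[O:7][OH:8]>>Br[C@:9]12CCC[C@H:2]1[O:8]2.CC(C)[C:10]([OH:1])=[O:7]`. The step drawn here, read from left to right, is an epoxidation of an alkene by a peracid (the Prilezhaev reaction).

Which bonds change? C9-O8, C2-O8 and H8-O1 form, while O8-O7 and O8-H8 break. C9-C2 drops to a single bond, O7-C10 rises to a double bond, and C10-O1 drops to a single bond.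

What would you predict from this? From the structures one would expect the bromine on C9 to draw electron density out of the double bond. The forecaster reasoned that this should raise the barrier of an electrophilic attack on the alkene. It reasoned that some lone-pair donation from bromine should give part of that back. The forecaster judged that the isopropyl group should have a small effect. The forecaster expected the barrier to stand above that of an unsubstituted ring alkene. For the reaction energy, the forecaster reasoned that two strong carbon-oxygen bonds should outweigh a weak oxygen-oxygen bond and a carbon-carbon pi bond. It expected the new three-membered ring to take a little of that back.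

So how high is the barrier? Energies are given in electronic energy at ωB97M-V/def2-TZVP//B3LYP-D3(BJ)/def2-SVP in the gas phase and a barrier is counted from the separated molecules, unless something else is named. The calculation arrives at a barrier that comes to 24.1 kcal/mol in electronic energy above the separated molecules at ωB97M-V/def2-TZVP//B3LYP-D3(BJ)/def2-SVP in the gas phase. The blind forecast of 18.0 kcal/mol for the barrier in electronic energy above the separated molecules at ωB97M-V/def2-TZVP//B3LYP-D3(BJ)/def2-SVP in the gas phase lies 6.1 kcal/mol under the calculated value.

Now walk through the other kinds of energy with me. The next rung is a barrier that comes to 23.8 kcal/mol in electronic energy with zero-point energy above the separated molecules at ωB97M-V/def2-TZVP//B3LYP-D3(BJ)/def2-SVP in the gas phase. Enthalpy comes next, with a barrier that comes to 23.8 kcal/mol in enthalpy above the separated molecules at ωB97M-V/def2-TZVP//B3LYP-D3(BJ)/def2-SVP in the gas phase. And free energy? There you meet a barrier that comes to 35.3 kcal/mol in free energy (harmonic, 1 atm) above the separated molecules at ωB97M-V/def2-TZVP//B3LYP-D3(BJ)/def2-SVP in the gas phase. Treating the low modes after Grimme brings a barrier that comes to 36.9 kcal/mol in free energy (low modes after Grimme, 1 atm) above the separated molecules at ωB97M-V/def2-TZVP//B3LYP-D3(BJ)/def2-SVP in the gas phase.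

What is a standard state? For a dissolved species, it is the reference concentration, molar by convention, at which its free energy is counted. On that footing you get a barrier that comes to 33.4 kcal/mol in free energy (harmonic, 1 M) above the separated molecules at ωB97M-V/def2-TZVP//B3LYP-D3(BJ)/def2-SVP in the gas phase. The Grimme treatment then gives a barrier that comes to 35.0 kcal/mol in free energy (low modes after Grimme, 1 M) above the separated molecules at ωB97M-V/def2-TZVP//B3LYP-D3(BJ)/def2-SVP in the gas phase.

Where does the step lead? The calculation gives a -55.8 kcal/mol reaction energy in electronic energy between the minima at the two ends of the path at ωB97M-V/def2-TZVP//B3LYP-D3(BJ)/def2-SVP in the gas phase. The geometry level shows a -55.7 kcal/mol reaction energy in electronic energy between the minima at the two ends of the path at B3LYP-D3(BJ)/def2-SVP in the gas phase. The separated molecules have a -52.7 kcal/mol reaction energy in electronic energy between the separate, relaxed molecules of the two sides at ωB97M-V/def2-TZVP//B3LYP-D3(BJ)/def2-SVP in the gas phase. The blind forecast of -52.0 kcal/mol for the reaction energy in electronic energy between the separate, relaxed molecules of the two sides at ωB97M-V/def2-TZVP//B3LYP-D3(BJ)/def2-SVP in the gas phase lies 0.7 kcal/mol over the calculated value and counts as a hit.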